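`O=[C:7]=[CH:8]Br.COC(=O)OC[CH:3]=[O:2]`

Two bonds have to be made in this reaction, C8-C3 and C7-O2, and none is broken outright; instead, C8-C7 drops to a single bond and C3-O2 drops to a single bond. Two molecules supply these atoms. One is bromoketene, `O=[C:7]=[CH:8]Br`: C7 is the central carbon of the cumulated unit, double-bonded to its oxygen on one side and to C8 on the other, and C8 is the end carbon, carrying one bromine and one hydrogen. The other is the aldehyde `COC(=O)OC[CH:3]=[O:2]`: C3 is the formyl carbon, double-bonded to O2 and carrying one hydrogen. Beside C3 stands a methylene carbon, and that methylene is bound through an oxygen to a methyl carbonate group. C7 bears nothing beyond its oxygen and C8.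

The product is `COC(=O)OC[C@@H:3]1[C@@H:8](Br)[C:7](=O)[O:2]1`, a beta-lactone. Its ring is four-membered and holds three carbons and one oxygen. Read round the ring, the atoms run C3, C8, C7, O2, and back to C3. C7 keeps its oxygen, which now stands outside the ring as the lactone carbonyl. O2, the former aldehyde oxygen, is the ring oxygen. The bromine and the hydrogen stay on C8, which lies between C3 and C7. The methylene carbon with its methyl carbonate stays on C3, next to the ring oxygen, and C3 keeps its hydrogen as well. The carbonate group itself takes part in none of the changes: all four of them lie among C3, O2, C7 and C8. The product is drawn with a defined configuration at C3 and at C8, the two ring carbons that bear substituents.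

This reaction's class has a card, which rests on 30 reactions of our own computing; each is, as drawn, a [2+2] cycloaddition of a ketene with a carbonyl compound to a beta-lactone, and has a path that joins its two ends; all of them pair a monosubstituted ketene with an aliphatic aldehyde, vary in the group on the ketene's end carbon and in the group on the methylene carbon beside the formyl group, and have a halogen and a group bound through O, N, S or Se as their varied groups. Energies are electronic energies at ωB97M-V/def2-TZVP//B3LYP-D3(BJ)/def2-SVP in the gas phase; a barrier counts from the separated molecules. Eight of ten barriers of the card lie between 10.9 kcal/mol and 19.7 kcal/mol; the median is 16.5 kcal/mol. How far such an estimate carries, the members show: left out in turn and given the median of the others, they are missed by 3.2 kcal/mol on the mean; for 40% of them the estimate lies within two kcal/mol. The card's estimate for this reaction, made without it, comes to 16.2 kcal/mol. The barrier from the calculation itself is 17.7 kcal/mol. That lies inside the span of the card's middle eight tenths. The estimate missed by 1.5 kcal/mol, too low; that is smaller than the card's mean error of 3.2 kcal/mol. At the saddle point, for C8-C3 eight of ten of the card's reactions have 2.22 Å to 2.50 Å, the card estimates 2.35 Å, and the calculation gives 2.23 Å; for C7-O2 eight of ten of the card's reactions have 1.63 Å to 1.90 Å, the card estimates 1.78 Å, and the calculation gives 1.88 Å. The saddle point is early, judged by how far the bond changes have come.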